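`O=[N+]([O-])c1ccc([N+:3]([CH-:9][CH:4]=[CH2:6])=[CH2:8])cc1`

A benzene ring sits on N3, and that ring carries a nitro group para to N3. The other two substituents of N3 are carbons: C8, a methylene end joined to N3 by a double bond, and C9, a carbon with one hydrogen and the formal negative charge. N3 itself bears the formal positive charge. C9 is joined to C4, and C4 is joined by a double bond to C6, a second methylene end. Hydrogen is all that C9, C4, C6 and C8 bear beyond the chain itself. The step as drawn is `O=[N+]([O-])c1ccc([N+:3]([CH-:9][CH:4]=[CH2:6])=[CH2:8])cc1>>O=[N+]([O-])c1ccc([N:3]2[CH:9]=[CH:4][CH2:6][CH2:8]2)cc1`. As drawn, from left to right, this step is a 1,5-electrocyclisation of a C-vinyl azomethine ylide.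

The five atoms N3, C9, C4, C6 and C8 make up an open chain in the reactant `[CH2:6]=[CH:4][CH-:9][N+:3](=[CH2:8])c1ccc([N+](=O)[O-])cc1`, with C8 and C6 at its two ends, and these two methylene ends are the carbons that meet. C8-C6 forms, and it is the one new bond of the step. No bond breaks; three bonds stay in place and change their order. N3-C8 drops to a single bond, C4-C6 drops to a single bond, and C9-C4 rises to a double bond. The formal positive charge at N3 and the formal negative charge at C9 have no counterpart in the product, while the two formal charges of the nitro group stand on both sides. New in the product `O=[N+]([O-])c1ccc([N:3]2[CH:9]=[CH:4][CH2:6][CH2:8]2)cc1` is a five-membered ring closed by C8-C6. N3 now bears three single bonds, one of them to the nitrophenyl ring; C9 and C4 are the doubly bonded pair of the ring, each with one hydrogen, and C6 and C8 are its two methylene groups.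

Electronic energies in the gas phase, barriers from the reactant at its lowest located minimum; both levels on geometries from B3LYP-D3(BJ)/def2-SVP. The barrier of this step: 8.2 kcal/mol at M06-2X/def2-TZVP; 6.8 kcal/mol at ωB97M-V/def2-TZVP; the move, -1.4 kcal/mol. That move has a median of -1.7 kcal/mol in its class (49 steps computed alike) and runs from -2.4 kcal/mol to -1.4 kcal/mol in eight of ten: this step lies at the upper edge of that span. In eight of ten or more of these steps the class's median, added to the barrier at M06-2X/def2-TZVP, gave the barrier at ωB97M-V/def2-TZVP to within 0.7 kcal/mol: on a next step of the class computed alike allow for that much. On this step itself 8.2 kcal/mol with the median added gives 6.5 kcal/mol, 0.3 kcal/mol from the 6.8 kcal/mol at ωB97M-V/def2-TZVP: within that allowance; with nothing added the two barriers lie 1.4 kcal/mol apart; this step is one of the 49 steps counted.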